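Start with what sits on the reacting atoms in `C[C:1]1=[CH:4][CH:9]=[CH:8]C1.C1COC([CH:3]=[O:7])O1>>C[C@@:1]12C[C@@H:8]([CH:9]=[CH:4]1)[C@@H:3](C1OCCO1)[O:7]2`. C1 carries a methyl group and stands next to the ring methylene, and C8 is bonded to that same methylene. C4 and C9 carry hydrogen alone. C3 is the aldehyde carbon, double-bonded to O7, and it bears a five-membered ring with two oxygens.

As drawn, from left to right, this step is a hetero-Diels-Alder reaction of a diene with a heterodienophile.

What changes in the drawing? Two bonds form, C8-C3 and C1-O7. C3-O7, C8-C9 and C4-C1 each drop to a single bond, and C9-C4 rises to a double bond. At the transition state the reacting atoms form a ring of six atoms, and the arrangement is endo.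

What would you expect from the structures alone? The forecaster reasoned that the ring acetal should make the carbonyl a somewhat better partner than a plain alkyl aldehyde. It thought that the strong carbonyl pi bond and its poor overlap with the diene should keep the step thermally demanding without a conjugating acceptor or a Lewis acid. For the energy of reaction, the forecaster reasoned that two new sigma bonds in place of two pi bonds should pay. It also thought that the bicyclic product and the lost diene conjugation should take back part of that gain.

So how high is the barrier? One convention comes ahead of any energy: what follows is electronic energy at ωB97M-V/def2-TZVP on geometries from B3LYP-D3(BJ)/def2-SVP in the gas phase, with each barrier counted from the separated molecules, wherever nothing else is named. For the climb from the separated molecules, the calculation gives a 10.4 kcal/mol barrier in electronic energy above the separated molecules at ωB97M-V/def2-TZVP//B3LYP-D3(BJ)/def2-SVP in the gas phase.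

The blind forecast of 25.0 kcal/mol for the barrier in electronic energy above the separated molecules at ωB97M-V/def2-TZVP//B3LYP-D3(BJ)/def2-SVP in the gas phase was 14.6 kcal/mol too high.

Can you count from somewhere else? Start from the complex and you meet a 16.2 kcal/mol barrier in electronic energy above the complex of the two partners at ωB97M-V/def2-TZVP//B3LYP-D3(BJ)/def2-SVP in the gas phase. How far apart do the two zeros lie? Counted from the complex of the two partners the barrier in electronic energy at B3LYP-D3(BJ)/def2-SVP in the gas phase is 8.2 kcal/mol higher than counted from the separated molecules. Keep basis-set superposition in mind: with a double-zeta basis, partners that sit close use each other's basis functions, so the complex and the saddle point both come out a few kcal/mol too low relative to the separated molecules.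

Now keep the structures and change the method. Level after level on the same structures (the saddle point and the minima on both sides, from B3LYP-D3(BJ)/def2-SVP), the barrier in electronic energy above the separated molecules in the gas phase reads 5.8 kcal/mol at B3LYP-D3(BJ)/def2-SVP, 10.9 kcal/mol at B3LYP-D3(BJ)/def2-TZVP, 11.7 kcal/mol at M06-2X/def2-TZVP, 13.1 kcal/mol at ωB97X-D/def2-TZVP and 10.4 kcal/mol at ωB97M-V/def2-TZVP. Take the geometry's own level as your reference: from B3LYP-D3(BJ)/def2-SVP to B3LYP-D3(BJ)/def2-TZVP//B3LYP-D3(BJ)/def2-SVP the barrier, counted from the separated molecules, rises by 5.1 kcal/mol; both barriers are in electronic energy in the gas phase. Against that same reference, from B3LYP-D3(BJ)/def2-SVP to M06-2X/def2-TZVP//B3LYP-D3(BJ)/def2-SVP the barrier, counted from the separated molecules, rises by 5.9 kcal/mol; both barriers are in electronic energy in the gas phase. What of the remaining functional? From B3LYP-D3(BJ)/def2-SVP to ωB97X-D/def2-TZVP//B3LYP-D3(BJ)/def2-SVP the barrier, counted from the separated molecules, rises by 7.3 kcal/mol; both barriers are in electronic energy in the gas phase.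

What does a continuum around the molecules change? At B3LYP-D3(BJ)/def2-SVP, in electronic energy, a conductor-like polarizable continuum model of acetonitrile in place of the gas phase raises the barrier, counted from the separated molecules, by 1.2 kcal/mol. With the second model of that solvent, at B3LYP-D3(BJ)/def2-SVP, in electronic energy, the SMD (solvation model based on density) continuum model of acetonitrile in place of the gas phase raises the barrier, counted from the separated molecules, by 2.4 kcal/mol. Now the other solvent: at B3LYP-D3(BJ)/def2-SVP, in electronic energy, a conductor-like polarizable continuum model of toluene in place of the gas phase moves the barrier, counted from the separated molecules, by 0.7 kcal/mol: the two values count as about the same. Its second model completes the series: at B3LYP-D3(BJ)/def2-SVP, in electronic energy, the SMD (solvation model based on density) continuum model of toluene in place of the gas phase raises the barrier, counted from the separated molecules, by 2.0 kcal/mol.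

Where does the step lead? The path carries a reaction energy of -8.4 kcal/mol in electronic energy between the minima at the two ends of the path at B3LYP-D3(BJ)/def2-SVP in the gas phase. The step has a reaction energy of -12.5 kcal/mol in electronic energy between the minima at the two ends of the path at ωB97M-V/def2-TZVP//B3LYP-D3(BJ)/def2-SVP in the gas phase. The two sides show a reaction energy of -18.3 kcal/mol in electronic energy between the separate, relaxed molecules of the two sides at ωB97M-V/def2-TZVP//B3LYP-D3(BJ)/def2-SVP in the gas phase.

The blind forecast of -13.0 kcal/mol for the reaction energy in electronic energy between the separate, relaxed molecules of the two sides at ωB97M-V/def2-TZVP//B3LYP-D3(BJ)/def2-SVP in the gas phase was 5.3 kcal/mol too high.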